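`C[N-:2][N+:1]#[C:7]C(F)(F)F.O=C(C(F)(F)F)[CH:4]=[CH2:3]`

Two new bonds have to be made: C7-C3 forms and N2-C4 forms. I start there and read the rest off the drawings.

The first partner is `C[N-:2][N+:1]#[C:7]C(F)(F)F`. It carries a chain of three reacting atoms. N2 bears the methyl group and a formal negative charge. N1 sits in the middle with a formal positive charge. C7 bears a trifluoromethyl group and is drawn with a triple bond to N1.

The second partner is `O=C(C(F)(F)F)[CH:4]=[CH2:3]`. C3 is the methylene end of the alkene. C4 is the alkene carbon that holds the trifluoroacetyl group.

The product is `C[N:2]1[N:1]=[C:7](C(F)(F)F)[CH2:3][C@@H:4]1C(=O)C(F)(F)F`. I walk around its ring: N2, N1, C7, C3, C4, and back to N2. That makes a ring of five atoms. The formal charges are gone. In the drawing C7-N1 drops to a double bond. Likewise C3-C4 drops to a single bond. The methyl group stays on N2, and the trifluoroacetyl group stays on C4, which is now a stereocentre next to nitrogen.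

So the bookkeeping is done. Now my questions. Do the two new bonds change together or one after the other? Where on the path does the transition state lie? How high is the barrier? I answer none of them yet. I walk the path from the reactant end.

I need conventions before I quote anything. For the energies, the level is B3LYP-D3(BJ)/def2-SVP in the gas phase and the energies are given in electronic energy, unless something else is named; a barrier is counted from the complex of the two partners. For the bonds, by bond order is meant the Wiberg bond order in the IAO basis.

I take a point near the start of the stretch. What I want to see there is where the two pairs of atoms stand, carbon to carbon and nitrogen to carbon, and what the energy is. In the calculation, at 3% of the stretch of the path in which the bonds change the electronic energy at B3LYP-D3(BJ)/def2-SVP in the gas phase is 1.8 kcal/mol above the complex of the two partners, with C7-C3 at 2.60 Å (bond order 0.10), N2-C4 at 2.79 Å (0.05).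

Next I look for the top of the path. As computed, the transition state lies at 25% of the stretch of the path in which the bonds change. The climb to it comes out as a barrier in electronic energy above the complex of the two partners at B3LYP-D3(BJ)/def2-SVP in the gas phase that comes to 2.8 kcal/mol. A second energy on the same geometry gives a barrier in electronic energy above the complex of the two partners at ωB97M-V/def2-TZVP//B3LYP-D3(BJ)/def2-SVP in the gas phase that comes to 5.4 kcal/mol.

Now I move on past the top, toward the product end. The things to watch are the same two distances and their bond orders, and the energy beside them. I pick a point in the later part of the stretch. There, at 73% of the stretch of the path in which the bonds change the electronic energy at B3LYP-D3(BJ)/def2-SVP in the gas phase is 23.2 kcal/mol below the complex of the two partners, with C7-C3 at 1.63 Å (bond order 0.90), N2-C4 at 2.08 Å (0.58).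

One question is still open, the sequence of the two new bonds. I want a marker for each bond on its own. For the carbon-carbon bond, C7-C3 reaches half of its change at 43% of the stretch of the path in which the bonds change. For the nitrogen-carbon bond, N2-C4 reaches half of its change at 64% of that stretch. As for the sequence, along the path C7-C3 changes before N2-C4.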